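`[H]/[N:2]=[NH+:7]\[CH2-:4].N[CH:8]=O`

Three bonds have to be made or broken: C4-C8 and N2-H8 form and C8-H8 breaks in the reaction `[H]/[N:2]=[NH+:7]\[CH2-:4].N[CH:8]=O>>N[C:8](=O)[CH2:4][NH:7][NH2:2]`. This step is classed by the bonds that change in it: a carbon-carbon bond forms, a hydrogen-nitrogen bond forms, a carbon-hydrogen bond breaks and a nitrogen-nitrogen double bond becomes a single bond; the other members are steps that start from two molecules, taken from a public data set and computed anew, that share this pattern. In the steps of one class the same bonds change and the same ones share an atom; the members have at most 9 non-hydrogen atoms. One reactant, `[H]/[N:2]=[NH+:7]\[CH2-:4]`, is an open chain of three non-hydrogen atoms: N2, N7 and C4. N2 is the terminal nitrogen and bears one hydrogen. N7, the middle atom, bears one hydrogen and a positive formal charge. C4 is a methylene end with two hydrogens and a negative formal charge, and the molecule as a whole is neutral. The other reactant, `N[CH:8]=O`, is formamide: C8 bears an amino group, a doubly bonded oxygen and H8, the hydrogen that changes partner. N7-N2 drops to a single bond in the same step that carries H8 from C8 to N2. At the saddle point, C4, N7, N2, H8 and C8 form a ring of five atoms. In the product, `N[C:8](=O)[CH2:4][NH:7][NH2:2]`, C8 bears the oxygen, the amino group and C4 in place of H8. The formal charges are gone, C4 is a neutral methylene linking C8 to N7, and N2 bears the former H8 beside its own hydrogen. The geometries come from B3LYP-D3(BJ)/def2-SVP; the barriers, electronic energies in the gas phase, count from the separated molecules. This step's barrier reads 27.6 kcal/mol at B3LYP/def2-SVP and 23.2 kcal/mol at B3LYP-D3(BJ)/def2-SVP, a move by -4.4 kcal/mol. Eight of ten of the 44 steps of its class computed alike show a move between -6.8 kcal/mol and -4.4 kcal/mol, with a median of -5.6 kcal/mol: this step lies at the upper edge of that span. A next step of this class computed alike: its barrier at B3LYP/def2-SVP plus the class's median, give or take 1.2 kcal/mol, is what to expect at B3LYP-D3(BJ)/def2-SVP: it held in eight of ten or more of these steps. Taken as it is, this step's barrier at B3LYP/def2-SVP misses the one at B3LYP-D3(BJ)/def2-SVP by 4.4 kcal/mol; the class's median added gives a sum of 22.0 kcal/mol, 1.2 kcal/mol away: within the allowance. The 44 steps counted include this step.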